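What does it cost to open the four-membered ring of this molecule? The step as drawn is `C[C@@H:5]1[CH2:8][C:6](c2c(F)c(F)c(F)c(F)c2F)=[N:4]1>>C/[CH:5]=[N:4]/[C:6](c1c(F)c(F)c(F)c(F)c1F)=[CH2:8]`.

As drawn, from left to right, this step is a four-electron ring opening of a 1-azetine.

Which bonds have to change? The molecule on the left holds a four-membered ring. Its atoms run N4, C5, C8, C6 and back to N4. In the drawn product that ring is gone, and an open chain runs from C5 through N4 and C6 to C8. C8-C5 breaks. C8-C6 rises to a double bond, N4-C5 rises to a double bond, and C6-N4 drops to a single bond.

Which groups sit on these atoms? C5 carries a methyl group and one hydrogen. C6 carries the pentafluorophenyl ring. C8 is a methylene group on both sides of the arrow, and N4 bears no substituent.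

Do all four bonds change in one passage, or does an intermediate lie between the two sides? In the calculation, the path runs in one stage.

How long is the breaking bond at the top of that path? The optimised structures have C8-C5 measuring 1.56 Å at the reactant end of the path and C8-C5 measuring 2.11 Å at the transition state.

Where between the two sides does this structure lie? By bond order is meant the Wiberg bond order in the IAO basis, by charge the IAO charge, at B3LYP-D3(BJ)/def2-SVP. On that measure, C8-C5 has covered 45% of the way to its product bond order at the transition state. The saddle point is central. The breaking bond appears there as C8-C5 with a bond order of 0.57 at the transition state. The remaining three bonds on the list stand at C8-C6 with a bond order of 1.31, N4-C5 with a bond order of 1.33 and C6-N4 with a bond order of 1.52.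

Does charge gather on the two ends of the breaking bond as it stretches? The methylene end has C8 with a charge of -0.29 e at the reactant end of the path and C8 with a charge of -0.35 e at the transition state. The methyl-bearing end has C5 with a charge of 0.03 e at the reactant end of the path and C5 with a charge of 0.07 e at the transition state.

That leaves the cost asked about at the start. For the energies, what follows is free energy (low modes after Grimme, 1 atm) at ωB97M-V/def2-TZVP on geometries from B3LYP-D3(BJ)/def2-SVP in the gas phase wherever nothing else is named, with each barrier counted from the reactant at its lowest located minimum. Opening the ring takes a 32.7 kcal/mol barrier in free energy (low modes after Grimme, 1 atm) above the reactant at its lowest located minimum at ωB97M-V/def2-TZVP//B3LYP-D3(BJ)/def2-SVP in the gas phase.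

And where does the step end, once the open chain has relaxed? The two sides are separated by a reaction energy of -3.9 kcal/mol in free energy (low modes after Grimme, 1 atm) between the separate, relaxed molecules of the two sides at ωB97M-V/def2-TZVP//B3LYP-D3(BJ)/def2-SVP in the gas phase.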